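Bonds that form and break, for a start: `C=[C:5]([O:1]C)/[C:11](O)=[CH:13]\N>>C=[C:5]=[C:11](O)[C@H:13](N)[O:1]C` is the first reaction, `C[CH2:9][CH:6](C(O)(O)[C:8](O)=[O:2])[OH:10]>>C[CH2:9][C:8](O)(C(O)(O)[CH:6]=[O:10])[OH:2]` the second.

Take the first reaction. One bond forms and one bond breaks in that drawing. C13-O1 forms, C5-O1 breaks. O1 is the methoxy oxygen, and its methyl group stays on it from start to end, so the whole methoxy group travels from C5 to C13. Both of those carbons are neighbours of C11, which sits between them. At the saddle point the reacting atoms O1, C5, C11 and C13 form a ring of four atoms.

Now the left side in detail. A methylene group hangs on C5 through a double bond. C5 also carries the methoxy group and is joined to C11 by a single bond. C11 carries a hydroxyl group and a double bond to C13. C13 carries one hydrogen and an amino group. That makes a four-carbon diene: oxygen on both inner carbons, nitrogen on the end carbon. Bonds to hydrogen, counted off the drawing: two on the methylene carbon, three on the methyl group, one on the hydroxyl oxygen, one on C13, two on nitrogen.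

On the right side the double bonds have shifted. C11-C13 drops to a single bond and C11-C5 rises to a double bond. C5 keeps its double bond to the methylene carbon, so it now bears two double bonds and no other group. The methylene carbon, C5 and C11 make an allene, and the hydroxyl group stays on its end at C11. C13 is now a saturated carbon with four different partners: a hydrogen, the amino group, O1 and C11. New at the end: the allene, and one carbon bearing both nitrogen and oxygen. Gone: the diene, and any oxygen on C5.

On to the second reaction. Two bonds form and two bonds break. C8-C9 forms and O2-H10 forms. C9-C6 breaks and O10-H10 breaks. So two things travel in the same step: the ethyl group, through C9, from C6 to C8, and the hydrogen H10, from O10 to O2. At the saddle point the reacting atoms form a ring of six atoms, read round as C8, C9, C6, O10, H10 and O2.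

The left side is a five-carbon chain. A methyl group and C9 make up the ethyl group on C6. C6 also carries one hydrogen and a hydroxyl group, O10 with H10 on it, so it is a secondary alcohol carbon. Next along comes an unlabelled central carbon with two hydroxyl groups, a geminal diol. C8 ends the chain as a carboxylic acid carbon, with a hydroxyl group of its own and the carbonyl oxygen O2. Bonds to hydrogen on that side: three on the methyl group, two on C9, one on C6, one on O10, two on the diol oxygens, one on the acid hydroxyl.

On the right side C6-O10 rises to a double bond and C8-O2 drops to a single bond. C6 is now an aldehyde carbon: its one hydrogen, the double bond to O10, the link to the central carbon. C8 is now saturated, with the ethyl group through C9, its old hydroxyl group, a new hydroxyl group built from O2 and the former H10, and the central carbon. The central carbon keeps both hydroxyl groups. The chain is again five carbons long, now with C8 next to the ethyl end. New at the end: the aldehyde, and a second geminal diol at C8. Gone: the acid group and the alcohol.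

Side by side, the two drawings share a shape of change. Each moves one group between two carbons with one carbon between them: the methoxy group across C11, the ethyl group across the central carbon. In each, the carbon that receives the group gives up a double bond, C13 to C11 and C8 to O2, and the carbon that the group vacates ends with a new double bond, C5 to C11 and C6 to O10. They part in what moves and what is made. The travelling group is bound through oxygen in the methoxy shift and through carbon in the ethyl shift. The new double bond is carbon to carbon in the allene and carbon to oxygen in the aldehyde. Nitrogen appears in the first reaction alone. The first reaction has eight heavy atoms, the second ten.

Now the ends of the changing bonds, read off both drawings: one or more of the bonds that form or break in the second reaction end at a hydrogen atom, in the first reaction none does; both start from one molecule and end as one; the two are paired because their electronic barriers lie within 5.0 kcal/mol, their heavy atoms within three, they share no molecule and are not of one class.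

Each barrier is counted from the minimum at the reactant end of the path; all stand at ωB97M-V/def2-TZVP on geometries from B3LYP-D3(BJ)/def2-SVP in the gas phase. Zero-point and thermal terms come from a frequency calculation at B3LYP-D3(BJ)/def2-SVP, at 298.15 K.

The first reaction's barrier in kcal/mol: electronic energy 75.5; with zero-point energy 72.2; enthalpy 72.4; free energy (harmonic, 1 atm) 72.2; free energy (low modes after Grimme, 1 M) 72.2.

For the second reaction, in kcal/mol: 80.1 in electronic energy, 75.3 with zero-point energy, 75.3 as an enthalpy, 75.8 as a free energy (harmonic, 1 atm), 75.5 as a free energy (low modes after Grimme, 1 M).

From 1 atm to 1 M neither free-energy barrier moves: in each reaction one species becomes one saddle point. The low modes' treatment after Grimme moves the first reaction's barrier by about -0.1 and the second's by about -0.3 kcal/mol in the last step, apart from the standard state.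

The second reaction's barrier is the higher in both: by 4.6 kcal/mol in electronic energy and by 3.3 kcal/mol in free energy (low modes after Grimme, 1 M), a gap narrower by 1.3 kcal/mol. Zero-point energy gives +1.5, the step to enthalpy +0.2, the step to free energy -0.7 and the last step +0.3 kcal/mol to the first reaction's barrier less the second's: in sum +1.3 kcal/mol, from -4.6 kcal/mol in electronic energy to -3.3 kcal/mol in free energy (low modes after Grimme, 1 M); a plus raises the first reaction's barrier against the second's. No other step moves the gap as far as zero-point energy does; in 74 of every 100 pairs of this kind (a hydrogen at the changing bonds in one reaction alone; both from one molecule to one) drawn as this one is, computed alike, in which one step leads at all, the same step leads; what zero-point energy gives, the step to free energy takes back in part. With zero-point energy the second reaction's barrier changes by -4.8 and the first reaction's by -3.3 kcal/mol: the lower step, by 1.5 kcal/mol, is the second reaction's.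

O10-H10 is the hydroxyl bond on C6 of the second reaction, on the carbon that carries the ethyl group in the reactant. The first reaction has nine modes above 2,500 cm-1 in the reactant and nine at the saddle point; the second has ten and nine; in both the first count equals the number of bonds to hydrogen atoms; the second reaction has one such mode fewer at its saddle point and one bond to hydrogen that breaks, O10-H10; the first reaction has none fewer and none that breaks.

With the stretches of the bonds to hydrogen on one side and everything else on the other, the first reaction's zero-point step has -0.8 from the modes above 2,500 cm-1 and -2.5 kcal/mol from all other modes together, the second's -5.2 and +0.4 kcal/mol: the part of the modes above 2,500 cm-1 is the lower in the second reaction, by 4.4 kcal/mol.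

Back at the methoxy shift and the ethyl-and-hydrogen shift, in this pair, as in 79 of 100 of its kind, the lower zero-point step is that of the reaction with a hydrogen among the atoms whose bonds form or break; here every pair of the kind is counted, whichever step leads, and only the two zero-point steps are compared. Stretches of bonds to hydrogen make up the modes above 2,500 cm-1; the second reaction's saddle point has one such stretch fewer than the reactant, that of the bond to hydrogen that breaks, and that stretch's zero-point energy comes off the barrier; of the 4.4 kcal/mol that the modes above 2,500 cm-1 put between the two zero-point steps, all other modes together take back 2.9 kcal/mol.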